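Two bonds to make in `C[c:1]1[n:7][n:10][cH:8][n:9][n:11]1.C1CC1[CH:2]=[CH2:6]>>C[C@:1]12[N:7]=[N:10][C@H:8]([N:9]=[N:11]1)[C@H:2](C1CC1)[CH2:6]2`: C1-C6 and C8-C2, and none to break outright. The left partner is a tetrazine, a six-membered ring that runs C1, N7, N10, C8, N9, N11 and back to C1. C1 carries the methyl group and C8 carries the ring's one hydrogen, and these two carbons stand opposite each other. The right partner is vinylcyclopropane: C2 is the alkene carbon bonded to the three-membered ring, and C6 is the methylene end.

Which alkene carbon goes to which ring carbon? Read it off the product: C6 ends up on C1, the carbon with the methyl group, and C2 ends up on C8, the carbon with the hydrogen.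

Now the bonds that only change order. C6-C2 drops to a single bond. In the ring, C1-N7, C1-N11, N9-C8 and N10-C8 each drop to a single bond. N7-N10 and N11-N9 each rise to a double bond. Each nitrogen ends with one single bond to carbon and one double bond to nitrogen.

What comes out is a cage. C1 and C8 are the bridgeheads, and three two-atom bridges link them: N7-N10, N11-N9 and C6-C2. Any two bridges and the bridgeheads make a six-membered ring, so the product has three such rings. C1 ends with four single bonds, to the methyl carbon, N7, N11 and C6. C8 also ends with four, to its hydrogen, N10, N9 and C2. No atom leaves in this step. The cyclopropyl group stays on C2 with its three-membered ring intact.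

One saddle point links the two partners to this cage, and the energies here all belong to it.

No structure was relaxed in a solvent: each number there rests on single points at the gas-phase geometries and is set against the gas phase; energies are electronic, at B3LYP-D3(BJ)/def2-SVP, the barrier counted from the complex of the two partners; 0.5 kcal/mol or less counts as about the same.

The calculation gives this step a barrier of 15.6 kcal/mol in the gas phase.

The conductor-like model lowers the barrier by 2.0 kcal/mol in acetonitrile and lowers it by 1.0 kcal/mol in toluene.

SMD lowers the barrier by 1.0 kcal/mol in acetonitrile and raises it by 0.5 kcal/mol in toluene: the second counts as about the same as in the gas phase.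

The two continuum models part most for toluene: SMD gives a barrier 1.5 kcal/mol higher than the conductor-like model.

Charges are IAO charges.

The labelled atoms are C1, N7, N10, C8, N9 and N11 of the tetrazine ring and C2 and C6 of the alkene; at them C1-C6 and C8-C2 form, C6-C2, C1-N7, C1-N11, N9-C8 and N10-C8 drop to single bonds, and N7-N10 and N11-N9 rise to double bonds.

The labelled atoms bear about as much charge, whatever its sign, at the transition state as at the reactant end of the path.

In every 100 steps computed alike whose labelled atoms bear about as much charge, signs aside, at the transition state, acetonitrile in the conductor-like model lowers the barrier in 55, raises it in 12 and leaves it about the same in 33: this step belongs to the 55 with the lower barrier; in SMD acetonitrile lowers this step's barrier.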